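Which bonds change in the step `[N-:2]=[N+:9]=[O:1].CCC(=O)/[CH:6]=[CH:4]\C>>CCC(=O)[C@@H:6]1[O:1][N:9]=[N:2][C@@H:4]1C`, how far have they come at the transition state, and how high is the barrier?

C6 bears the carbonyl group, which carries an ethyl group on its far side, and C4 bears a methyl group. Across from them, O1 and N2 are the two ends of a three-atom chain with N9 in the middle. Partner A is `[N-:2]=[N+:9]=[O:1]`, which bears O1, N2 and N9, and partner B is `C/[CH:4]=[CH:6]\C(=O)CC`, which bears C4 and C6. As drawn, from left to right, this step is a 1,3-dipolar cycloaddition of nitrous oxide to an alkene.

Two bonds form, O1-C6 and N2-C4. C6-C4 drops to a single bond, and O1-N9 drops to a single bond. The product as drawn is a five-membered ring.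

Partner A should be a reluctant reactant with a tightly held pi system and frontier orbitals that would lie low and far apart. The forecaster reasoned, probably mistakenly since nitrous oxide usually prefers electron-rich alkenes, that partner B would be a somewhat better reactant than a plain alkene because its low vacant orbital could accept density from N2. The forecaster judged the barrier from these two points. The forecaster pictured C4 as the electrophilic site and N2 as the nucleophilic end of partner A (probably a mistake, as in nitrous oxide that end is usually taken to be the oxygen), and so expected N2-C4 to be further along. On the same premise, the forecaster thought O1 a poor nucleophile and C6 no electron-poor site, so O1-C6 should stay the longer of the two.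

Now the transition state. The path runs in one stage, and the transition state is central. The saddle point, with a single imaginary frequency of 483i cm-1, has lengths of 2.10 Å for O1-C6 and 1.91 Å for N2-C4 at the transition state. On the carbon-oxygen distance, the forecast of 2.38 Å for O1-C6 is 0.28 Å longer than the calculated value. The forecast of 2.12 Å for N2-C4 is 0.21 Å longer than the calculated value.

How far has each new bond come? Charges are IAO charges and bond orders are Wiberg bond orders in the IAO basis, at B3LYP-D3(BJ)/def2-SVP. O1-C6 has covered 35% of the way to its product bond order at the transition state, and N2-C4 has covered 51% of the way to its product bond order. The bond order of O1-C6 at the transition state, 0.33, is smaller than that of N2-C4, 0.49. The blind forecast that N2-C4 would be further along than O1-C6 at the transition state holds: at the transition state, N2-C4 is further along than O1-C6. Inside the two partners, the optimised structure has a bond order of 1.39 for C6-C4 at the transition state, a bond order of 1.39 for O1-N9 and a bond order of 2.05 for N2-N9.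

How high is the climb to this point? The level is ωB97M-V/def2-TZVP//B3LYP-D3(BJ)/def2-SVP in the gas phase, the energies are given in electronic energy and a barrier is counted from the complex of the two partners, unless something else is named. The step needs a barrier that comes to 33.4 kcal/mol above the complex of the two partners, in electronic energy at ωB97M-V/def2-TZVP//B3LYP-D3(BJ)/def2-SVP in the gas phase. The blind forecast of 27.0 kcal/mol for the barrier in electronic energy above the complex of the two partners at ωB97M-V/def2-TZVP//B3LYP-D3(BJ)/def2-SVP in the gas phase lies 6.4 kcal/mol under the calculated value.

What does it cost to bend each partner into shape? The electronic distortion energy of partner B at B3LYP-D3(BJ)/def2-SVP in the gas phase, 10.0 kcal/mol, is smaller than that of partner A, 36.4 kcal/mol. The 36.4 kcal/mol of electronic energy to distort partner A, the 10.0 kcal/mol of electronic energy to distort partner B and the electronic interaction energy of -21.9 kcal/mol between them add up to the barrier of 24.5 kcal/mol in electronic energy above the separated molecules at B3LYP-D3(BJ)/def2-SVP in the gas phase.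

Where does the step end? The calculation places it at a -4.5 kcal/mol reaction energy between the minima at the two ends of the path, in electronic energy at ωB97M-V/def2-TZVP//B3LYP-D3(BJ)/def2-SVP in the gas phase.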